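The bonds to be made in `[CH:4]#[N+:2][NH-:9].CC(=O)N[C:5](C)=[CH2:6]>>CC(=O)N[C@:5]1(C)[NH:9][N:2]=[CH:4][CH2:6]1` are C4-C6 and N9-C5. The step drawn here, read from left to right, is a 1,3-dipolar cycloaddition of a nitrile imine to an alkene. In `[CH:4]#[N+:2][NH-:9]`, three atoms form a chain: C4 is the carbon end and bears one hydrogen, N2 in the middle carries a formal positive charge, and N9 at the other end carries a formal negative charge and one hydrogen. In `[CH2:6]=[C:5](C)NC(C)=O`, C6 is a methylene end, while C5 bears a methyl group and the nitrogen of an amide group. No bond is drawn as breaking outright, yet the drawn C4-N2 triple bond drops to a double bond and the drawn C6-C5 double bond drops to a single bond. The product `CC(=O)N[C@@:5]1(C)[CH2:6][CH:4]=[N:2][NH:9]1` holds a five-membered ring of C5, N9, N2, C4 and C6.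

At the saddle point, the reacting atoms form a ring of five atoms. This saddle point and the minima on both sides were optimised at B3LYP-D3(BJ)/def2-SVP, and every other level here is a single point on those geometries. How high is the barrier, what is the energy between the two ends of the path, and how far do these numbers differ from level to level? The level is B3LYP-D3(BJ)/def2-SVP in the gas phase, the energies are given in electronic energy and a barrier is counted from the complex of the two partners, unless something else is named. On the optimised structures, the calculation gives a 12.3 kcal/mol barrier in electronic energy above the complex of the two partners at B3LYP-D3(BJ)/def2-SVP in the gas phase. For the step as a whole, the computed value is a reaction energy of -49.9 kcal/mol in electronic energy between the minima at the two ends of the path at B3LYP-D3(BJ)/def2-SVP in the gas phase.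

The next level changes the functional and keeps the basis set, and its single points give an 11.5 kcal/mol barrier in electronic energy above the complex of the two partners at PBE0-D3(BJ)/def2-SVP//B3LYP-D3(BJ)/def2-SVP in the gas phase. The two ends of the path are separated by a reaction energy of -59.5 kcal/mol in electronic energy between the minima at the two ends of the path at PBE0-D3(BJ)/def2-SVP//B3LYP-D3(BJ)/def2-SVP in the gas phase. From B3LYP-D3(BJ)/def2-SVP to PBE0-D3(BJ)/def2-SVP//B3LYP-D3(BJ)/def2-SVP the barrier, counted from the complex of the two partners, moves by 0.8 kcal/mol: the two values count as about the same; both barriers are in electronic energy in the gas phase.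

The last level keeps that functional and changes the basis set, and here the computed step has an 11.4 kcal/mol barrier in electronic energy above the complex of the two partners at PBE0-D3(BJ)/def2-TZVP//B3LYP-D3(BJ)/def2-SVP in the gas phase. The two ends of the path are now separated by a reaction energy of -57.2 kcal/mol in electronic energy between the minima at the two ends of the path at PBE0-D3(BJ)/def2-TZVP//B3LYP-D3(BJ)/def2-SVP in the gas phase. From B3LYP-D3(BJ)/def2-SVP to PBE0-D3(BJ)/def2-TZVP//B3LYP-D3(BJ)/def2-SVP the barrier, counted from the complex of the two partners, moves by 0.9 kcal/mol: the two values count as about the same; both barriers are in electronic energy in the gas phase.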